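`COC(OC)c1cc[c:9](-[c:6]2[n:5][o:2][c:3](=O)[o:1]2)cn1`

C9 is a carbon of a pyridine ring, and it carries C6 of a five-membered ring. That ring runs C6, N5, O2, C3, O1 and back to C6, and C3 bears a carbonyl oxygen outside the ring. A dimethoxymethyl group sits on the pyridine, on the carbon next to the ring nitrogen. Written out, the step is `COC(OC)c1cc[c:9](-[c:6]2[n:5][o:2][c:3](=O)[o:1]2)cn1>>COC(OC)c1cc[c:9]([N:5]=[C:6]=[O:1])cn1.O=[C:3]=[O:2]`. As drawn, from left to right, this step is a loss of carbon dioxide from a dioxazolone to an isocyanate (the Lossen type).

Comparing the two sides, C9-N5 forms, while C9-C6, N5-O2 and C3-O1 break. C3 leaves with O2 as carbon dioxide, and O1 stays on C6 in the isocyanate.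

What might be read from these structures alone? The forecaster reasoned that the pyridine at C9 should be electron-poor and a reluctant migrating group. That should push the barrier up. It reasoned that forming carbon dioxide and the isocyanate should hold the barrier down. The forecaster thought that the weak N5-O2 bond and C3-O1 should stretch first, with nitrene-like character building at N5. Only once N5 was electron-deficient would C9 slide from C6 to N5. The path should run in two stages through one saddle: ring opening, then migration. The transition state should sit midway, with the ring bonds partly broken and C9 still largely on C6.

Now to the path itself. Unless something else is named, an energy here is an electronic energy at B3LYP-D3(BJ)/def2-SVP in the gas phase, and a barrier is counted from the minimum at the reactant end of the path. By bond order is meant the Wiberg bond order in the IAO basis. In the calculation, N5-O2 and C3-O1 are the bonds to watch on the climb: 25% into the stretch of the path in which the bonds change, the electronic energy at B3LYP-D3(BJ)/def2-SVP in the gas phase stands at 37.5 kcal/mol above the minimum at the reactant end of the path; C9-N5 is 2.26 Å long (bond order 0.06), C9-C6 is 1.51 Å long (0.92), N5-O2 is 1.75 Å long (0.61), C3-O1 is 1.96 Å long (0.37).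

Where does the transition state lie? The transition state lies at 37% of the stretch of the path in which the bonds change. At the transition state, N5-O2 is further along than C9-N5, and at the transition state, C9-N5 is less advanced than C3-O1. The blind forecast that the transition state would be central holds: judged by how far the bond changes have come at the transition state, 45% on average (under 40% early, over 60% late), the transition state is central; the per cent of the stretch says where it lies on the way, which is another measure.

How high is the barrier? The calculation gives a barrier of 44.5 kcal/mol in electronic energy above the minimum at the reactant end of the path at ωB97M-V/def2-TZVP//B3LYP-D3(BJ)/def2-SVP in the gas phase. The path's own energies show a barrier of 41.8 kcal/mol in electronic energy above the minimum at the reactant end of the path at B3LYP-D3(BJ)/def2-SVP in the gas phase. The blind forecast of 33.0 kcal/mol for the barrier in electronic energy above the minimum at the reactant end of the path at B3LYP-D3(BJ)/def2-SVP in the gas phase came out 8.8 kcal/mol too low.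

Do the bonds change together or one after the other? The blind forecast that C3-O1 would change before C9-N5 along the path holds: along the path C3-O1 changes before C9-N5. Along the path C9-N5 lags behind N5-O2, and along the path N5-O2 changes before C9-C6. Along the path C3-O1 changes before C9-C6. On the shape of the path, the blind forecast that the path would run in two stages does not hold: the path has a single stage.

Over the saddle, C9-N5 and C9-C6 are the bonds to watch: 49% into the stretch of the path in which the bonds change, the electronic energy at B3LYP-D3(BJ)/def2-SVP in the gas phase stands at 38.1 kcal/mol above the minimum at the reactant end of the path; C9-N5 is 2.01 Å long (bond order 0.33), C9-C6 is 1.56 Å long (0.73), N5-O2 is 2.12 Å long (0.14), C3-O1 is 2.30 Å long (0.09). The point at 49% of that stretch is not the path's end: its energy stands 84.6 kcal/mol above the minimum at the product end of the path. The step has a reaction energy in electronic energy between the minima at the two ends of the path at B3LYP-D3(BJ)/def2-SVP in the gas phase that comes to -46.5 kcal/mol.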